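Student: When someone quotes "the barrier" for this rearrangement, which number do they mean?

Tutor: Begin with the ring of atoms in which the bonds change. In `CC(C)(C)O[C@@H:2]([CH2:5][CH:3]=[CH2:7])[CH:1]=[CH2:4]` the six carbons C4, C1, C2, C5, C3 and C7 make up a chain, and at the transition state these reacting atoms form a ring of six atoms, in a boat shape. C7-C4 forms and C5-C2 breaks. C3-C5 rises to a double bond, and so does C2-C1. C7-C3 drops to a single bond, and so does C1-C4. C2 carries the tert-butoxy group, and in `CC(C)(C)O/[CH:2]=[CH:1]\[CH2:4][CH2:7][CH:3]=[CH2:5]` it is one end of the new double bond next to oxygen.

How high is the saddle point, and how does the answer depend on the way of counting? A convention comes before any number: unless something else is named, an energy here is an electronic energy at ωB97M-V/def2-TZVP on geometries from B3LYP-D3(BJ)/def2-SVP in the gas phase, and a barrier is counted from the reactant at its lowest located minimum. On these terms the calculation gives a barrier in electronic energy above the reactant at its lowest located minimum at ωB97M-V/def2-TZVP//B3LYP-D3(BJ)/def2-SVP in the gas phase that comes to 45.9 kcal/mol.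

Now the kind of energy is varied. With the vibrational ground state included, one obtains a barrier in electronic energy with zero-point energy above the reactant at its lowest located minimum at ωB97M-V/def2-TZVP//B3LYP-D3(BJ)/def2-SVP in the gas phase that comes to 44.6 kcal/mol. The thermal terms lead to a barrier in enthalpy above the reactant at its lowest located minimum at ωB97M-V/def2-TZVP//B3LYP-D3(BJ)/def2-SVP in the gas phase that comes to 44.1 kcal/mol. Adding the entropy yields a barrier in free energy (harmonic, 1 atm) above the reactant at its lowest located minimum at ωB97M-V/def2-TZVP//B3LYP-D3(BJ)/def2-SVP in the gas phase that comes to 45.5 kcal/mol. In the treatment of low modes after Grimme, the entropy of each vibration is placed between that of a harmonic oscillator and that of a free rotor, moving toward the rotor as the vibration gets softer, while zero-point energy and enthalpy stay harmonic. With it the calculation arrives at a barrier in free energy (low modes after Grimme, 1 atm) above the reactant at its lowest located minimum at ωB97M-V/def2-TZVP//B3LYP-D3(BJ)/def2-SVP in the gas phase that comes to 45.3 kcal/mol. What does the other standard state give? For the harmonic treatment the result is a barrier in free energy (harmonic, 1 M) above the reactant at its lowest located minimum at ωB97M-V/def2-TZVP//B3LYP-D3(BJ)/def2-SVP in the gas phase that comes to 45.5 kcal/mol.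

Next keep the geometries and vary the level of theory: with the saddle point and the minima on both sides kept as optimised at B3LYP-D3(BJ)/def2-SVP, the barrier in electronic energy above the reactant at its lowest located minimum in the gas phase comes to 37.5 kcal/mol at B3LYP-D3(BJ)/def2-SVP, 40.7 kcal/mol at B3LYP/6-31G(d), 43.6 kcal/mol at M06-2X/6-311+G(d,p), 40.5 kcal/mol at PBE0-D3(BJ)/def2-SVP and 45.9 kcal/mol at ωB97M-V/def2-TZVP. Measured against the level of the geometry itself, in electronic energy in the gas phase, the change from B3LYP-D3(BJ)/def2-SVP to PBE0-D3(BJ)/def2-SVP//B3LYP-D3(BJ)/def2-SVP raises the barrier, counted from the reactant at its lowest located minimum, by 3.0 kcal/mol. Likewise, in electronic energy in the gas phase, the change from B3LYP-D3(BJ)/def2-SVP to B3LYP/6-31G(d)//B3LYP-D3(BJ)/def2-SVP raises the barrier, counted from the reactant at its lowest located minimum, by 3.2 kcal/mol. For the third functional, in electronic energy in the gas phase, the change from B3LYP-D3(BJ)/def2-SVP to M06-2X/6-311+G(d,p)//B3LYP-D3(BJ)/def2-SVP raises the barrier, counted from the reactant at its lowest located minimum, by 6.2 kcal/mol.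

The medium remains. For toluene, going from the gas phase to a conductor-like polarizable continuum model of toluene at B3LYP-D3(BJ)/def2-SVP, in electronic energy, moves the barrier, counted from the reactant at its lowest located minimum, by 0.2 kcal/mol, which counts as about the same, and going from the gas phase to the SMD (solvation model based on density) continuum model of toluene at B3LYP-D3(BJ)/def2-SVP, in electronic energy, moves the barrier, counted from the reactant at its lowest located minimum, by 0.5 kcal/mol, which counts as about the same. For acetonitrile, going from the gas phase to a conductor-like polarizable continuum model of acetonitrile at B3LYP-D3(BJ)/def2-SVP, in electronic energy, moves the barrier, counted from the reactant at its lowest located minimum, by 0.5 kcal/mol, which counts as about the same, and going from the gas phase to the SMD (solvation model based on density) continuum model of acetonitrile at B3LYP-D3(BJ)/def2-SVP, in electronic energy, moves the barrier, counted from the reactant at its lowest located minimum, by 1.0 kcal/mol, which counts as about the same.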